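`Br/[CH:6]=[CH:4]/[CH:3]=[CH2:8].CC(C)[CH:5]=[O:1]>>CC(C)[C@@H:5]1[CH2:8][CH:3]=[CH:4][C@H:6](Br)[O:1]1`

`Br/[CH:6]=[CH:4]/[CH:3]=[CH2:8].C1CC1[CH:5]=[O:1]>>Br[C@H:6]1[CH:4]=[CH:3][CH2:8][C@@H:5](C2CC2)[O:1]1`

Each of the two reactions drawn here, read from left to right, is a hetero-Diels-Alder reaction of a diene with a heterodienophile.

One thing separates the two: the isopropyl member has an isopropyl group on C5, and the cyclopropyl member has a cyclopropyl group there. The isopropyl group is a central carbon bearing two methyl groups; the cyclopropyl group is a three-membered carbon ring joined through one of its carbons. In each member, that attaching carbon is bonded directly to C5, the aldehyde carbon, which is doubly bonded to O1. The changed group therefore sits on an atom that gains a bond, and none of the group's own atoms carries a label. The other partner is identical in the two members: a four-carbon diene with a methylene end at C8, inner carbons C3 and C4, and a bromine on the other end, C6. The new bonds are C8-C5 and C6-O1. No bond breaks outright. C8-C3, C4-C6 and C5-O1 each drop to a single bond, and C3-C4 rises to a double bond. Each product is a six-membered ring of five carbons and one oxygen, running O1, C5, C8, C3, C4, C6. O1 links C5 to C6, the bromine stays on C6, and the member's own group stays on C5.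

The barriers are given in electronic energy, all of them at B3LYP-D3(BJ)/def2-SVP; both media use one set of geometries, optimised in the gas phase; a barrier means, for both members, the height above the separated molecules; gaps of 1.0 kcal/mol or less are left uncalled. The isopropyl member's barrier stands at 21.4 kcal/mol and the cyclopropyl member's at 24.3 kcal/mol in the gas phase; between the two lies a gap of 2.9 kcal/mol, the isopropyl member being the lower. The isopropyl member comes to a barrier of 22.2 kcal/mol in a conductor-like polarizable continuum model of toluene, the cyclopropyl member to one of 24.7 kcal/mol; between the two lies a gap of 2.5 kcal/mol, the isopropyl member being the lower. Between the gas phase and the conductor-like model of toluene the two barriers move by +0.8 kcal/mol (the isopropyl member) and +0.4 kcal/mol (the cyclopropyl member); with its sign, as the cyclopropyl member's barrier less the isopropyl member's, the gap reads +2.9 kcal/mol and then +2.5 kcal/mol: a move of 0.4 kcal/mol. For the 507 pairs counted in this class, which 515 reactions make up, by size, the median move is 0.5 kcal/mol for a barrier and 0.3 kcal/mol for a gap, and eight gaps of ten move by 0.7 kcal/mol or less; among the 355 pairs with a called gap in the gas phase the order is the same in the conductor-like model of toluene for 337, the other way round for none and too close to call for 18; this pair is one of those counted. If a further pair of this class is in question, take the gap in the gas phase as the estimate of the gap in the conductor-like model of toluene, usually to within 0.7 kcal/mol; against a gap's 0.3 kcal/mol, a barrier's own median move is 0.5 kcal/mol: more, but not twice as much; these numbers are on the change of medium alone, not on how true the continuum model is. This pair's own move of the gap, 0.4 kcal/mol, lies within the 0.7 kcal/mol that covers eight cases of ten; the isopropyl member has the lower barrier in the gas phase and in the conductor-like model of toluene alike: the order holds.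

How often such an estimate holds was counted on some computed cases of the class; for further cases it may hold less often.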